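The structures of `Cl[C:9][CH2:5]c1ncco1>>Cl/[CH:9]=[CH:5]\c1ncco1` place a chlorine on the carbene carbon C9, while the neighbouring C5 carries H5, a second hydrogen and an oxazole ring. That ring has five atoms, and it is attached through the carbon that lies between its oxygen and its nitrogen. As drawn, from left to right, this step is a 1,2-shift of hydrogen in a singlet carbene. H5 moves from C5 to C9: the H5-C5 bond breaks, the H5-C9 bond forms, and C5-C9 rises to a double bond.

How high is the climb to the saddle point of this shift? How far does the figure depend on the kind of energy, on the level of theory and on the medium? What follows is electronic energy at ωB97M-V/def2-TZVP on geometries from B3LYP-D3(BJ)/def2-SVP in the gas phase, with each barrier counted from the reactant at its lowest located minimum, wherever nothing else is named. The shift of H5 has a barrier of 13.8 kcal/mol at ωB97M-V/def2-TZVP//B3LYP-D3(BJ)/def2-SVP in the gas phase, in electronic energy, above the reactant at its lowest located minimum.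

Vibrational terms enter next, and the step shows a barrier of 12.0 kcal/mol at ωB97M-V/def2-TZVP//B3LYP-D3(BJ)/def2-SVP in the gas phase, in electronic energy with zero-point energy, above the reactant at its lowest located minimum. The thermal correction leads to a barrier of 11.6 kcal/mol at ωB97M-V/def2-TZVP//B3LYP-D3(BJ)/def2-SVP in the gas phase, in enthalpy, above the reactant at its lowest located minimum. One further kind of energy yields a barrier of 12.4 kcal/mol at ωB97M-V/def2-TZVP//B3LYP-D3(BJ)/def2-SVP in the gas phase, in free energy (harmonic, 1 atm), above the reactant at its lowest located minimum. The treatment of low modes after Grimme gives each vibration an entropy between that of a harmonic oscillator and that of a free rotor, closer to the rotor the softer the vibration, while zero-point energy and enthalpy stay harmonic. Applied to this saddle point, that treatment gives a barrier of 12.3 kcal/mol at ωB97M-V/def2-TZVP//B3LYP-D3(BJ)/def2-SVP in the gas phase, in free energy (low modes after Grimme, 1 atm), above the reactant at its lowest located minimum. A change of standard state gives a barrier of 12.4 kcal/mol at ωB97M-V/def2-TZVP//B3LYP-D3(BJ)/def2-SVP in the gas phase, in free energy (harmonic, 1 M), above the reactant at its lowest located minimum. The same change under the Grimme treatment gives a barrier of 12.3 kcal/mol at ωB97M-V/def2-TZVP//B3LYP-D3(BJ)/def2-SVP in the gas phase, in free energy (low modes after Grimme, 1 M), above the reactant at its lowest located minimum.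

What happens when the geometries stay as they are and the method of the energy changes? On the geometries optimised at B3LYP-D3(BJ)/def2-SVP, the saddle point's and those of the minima on both sides, the barrier in electronic energy above the reactant at its lowest located minimum in the gas phase comes to 12.2 kcal/mol at B3LYP-D3(BJ)/def2-SVP, 12.6 kcal/mol at M06-2X/6-311+G(d,p), 12.5 kcal/mol at M06-2X/def2-TZVP and 13.8 kcal/mol at ωB97M-V/def2-TZVP. How far do two of these values move? Going from B3LYP-D3(BJ)/def2-SVP to M06-2X/6-311+G(d,p)//B3LYP-D3(BJ)/def2-SVP, in electronic energy in the gas phase, moves the barrier, counted from the reactant at its lowest located minimum, by 0.4 kcal/mol: the two values count as about the same. In the second comparison, going from B3LYP-D3(BJ)/def2-SVP to M06-2X/def2-TZVP//B3LYP-D3(BJ)/def2-SVP, in electronic energy in the gas phase, moves the barrier, counted from the reactant at its lowest located minimum, by 0.3 kcal/mol: the two values count as about the same.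

A continuum medium is the last setting to vary. The barrier, counted from the reactant at its lowest located minimum, falls by 2.0 kcal/mol on the way from the gas phase into a conductor-like polarizable continuum model of acetonitrile, at B3LYP-D3(BJ)/def2-SVP, in electronic energy. In the companion model of the same solvent, the barrier, counted from the reactant at its lowest located minimum, falls by 2.8 kcal/mol on the way from the gas phase into the SMD (solvation model based on density) continuum model of acetonitrile, at B3LYP-D3(BJ)/def2-SVP, in electronic energy. Turning to the second solvent, the barrier, counted from the reactant at its lowest located minimum, moves by 1.0 kcal/mol on the way from the gas phase into a conductor-like polarizable continuum model of toluene, at B3LYP-D3(BJ)/def2-SVP, in electronic energy: the two values count as about the same. In its companion model, the barrier, counted from the reactant at its lowest located minimum, falls by 1.5 kcal/mol on the way from the gas phase into the SMD (solvation model based on density) continuum model of toluene, at B3LYP-D3(BJ)/def2-SVP, in electronic energy.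

Where does the step lead? The step has a reaction energy of -58.7 kcal/mol at ωB97M-V/def2-TZVP//B3LYP-D3(BJ)/def2-SVP in the gas phase, in electronic energy, between the minima at the two ends of the path. It also has a reaction energy of -64.1 kcal/mol at B3LYP-D3(BJ)/def2-SVP in the gas phase, in electronic energy, between the minima at the two ends of the path.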